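`CC(=O)[C:8]#[N+:9][S-:4].C[C:3](C)=[N:7]CC#N`

The bonds to be made are C8-N7 and S4-C3, in the reaction as drawn: `CC(=O)[C:8]#[N+:9][S-:4].C[C:3](C)=[N:7]CC#N>>CC(=O)[C:8]1=[N:9][S:4][C:3](C)(C)[N:7]1CC#N`. The step drawn here, read from left to right, is a 1,3-dipolar cycloaddition of a nitrile sulfide to an imine. The nitrile sulfide carries an acetyl group on C8; C8 is joined by a triple bond to N9, which bears the formal positive charge, and N9 is joined to S4, which bears the formal negative charge. The second reactant is the imine, in which C3 bears two methyl groups and is double-bonded to N7, while N7 bears a cyanomethyl group, a methylene carbon linked to a cyano group. The product is a single uncharged molecule with a five-membered ring of C8, N9, S4, C3 and N7. No bond is gone on the product side: C8-N9 is a double bond in the ring, and N7-C3 drops to a single bond. The new bond C8-N7 joins the imine nitrogen to the nitrile carbon, and the new bond S4-C3 joins the sulfur to the imine carbon. C8 keeps the acetyl group as a substituent on the ring, and N7 now has three carbon neighbours. The geometries come from B3LYP-D3(BJ)/def2-SVP and stay the same at both levels; reaction energies are differences between the separate, relaxed molecules of the two sides; electronic energies in the gas phase are used throughout. The reaction energy of this step is -46.4 kcal/mol at B3LYP-D3(BJ)/def2-SVP, -50.8 kcal/mol at ωB97M-V/def2-TZVP: a shift of -4.4 kcal/mol. In this class, with 71 steps counted, the shift has a median of -5.4 kcal/mol, eight of ten from -6.6 kcal/mol to -4.4 kcal/mol; this step, one of those counted, lies at the upper end of that span. For a further step in this class, the reaction energy at ωB97M-V/def2-TZVP is estimated as the one at B3LYP-D3(BJ)/def2-SVP less 5.4 kcal/mol, usually to within 1.2 kcal/mol, that span's farthest reach from its median; the margin is on the shift between the two levels alone, not on how accurate either level is. This step by the rule: -46.4 kcal/mol less 5.4 kcal/mol comes to -51.8 kcal/mol; the value computed at ωB97M-V/def2-TZVP is -50.8 kcal/mol; the difference, 1.0 kcal/mol, is inside the margin; the rule aside, 4.4 kcal/mol separates the value at B3LYP-D3(BJ)/def2-SVP from the value at ωB97M-V/def2-TZVP.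

How often such an estimate holds was counted on some computed cases of the class; for further cases it may hold less often.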